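`[CH2:5]=[N+:6]=[N-:1].Fc1ccc([C:3]#[CH:2])cc1>>Fc1ccc([C:3]2=[CH:2][N:1]=[N:6][CH2:5]2)cc1`

`[CH2:5]=[N+:6]=[N-:1].CC(C)[C:3]#[CH:2]>>CC(C)[C:3]1=[CH:2][N:1]=[N:6][CH2:5]1`

The two reactions shown share their class: either one, taken from left to right as drawn, is a 1,3-dipolar cycloaddition of a diazo compound to an alkyne.

The one change between the two reactions is the group on C3: a 4-fluorophenyl group in the 4-fluorophenyl member, an isopropyl group in the isopropyl member. On the left-hand side of each stand two molecules: the diazo compound with its chain C5, N6, N1, formally positive at N6 and negative at N1, and a terminal alkyne with the triple bond C3-C2. On the right-hand side stands one molecule, with a five-membered ring of C3, C2, N1, N6 and C5. Two bonds form in both members, C5-C3 and N1-C2, and these close the ring. No bond between the labelled atoms is gone outright. C5-N6 drops to a single bond, and C3-C2 is double on the right-hand side, where it was triple on the left. The formal charges on N6 and N1 are gone. The changed group sits directly on C3, an atom whose bonds change, on both sides of both reactions: on an alkyne carbon at the left, on the ring carbon that carries the new bond to C5 at the right. In the 4-fluorophenyl member a benzene ring carbon is bonded to C3, and the fluorine stands at the opposite end of that ring. In the isopropyl member the central carbon of the group is bonded to C3.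

Reaction energies are ranked with their signs, the more negative being the lower, and not ranked at 1.0 kcal/mol or less apart; a reaction energy is, for both members, the difference between the separate, relaxed molecules of the two sides, left-hand side subtracted from right-hand side; reactants and products keep the structures optimised at B3LYP-D3(BJ)/def2-SVP, where their harmonic frequencies are computed as well; what is compared throughout is the reaction energy at B3LYP-D3(BJ)/def2-SVP in the gas phase; each free energy is that of ideal gases at 1 atm and 298.15 K; where two molecules become one, the free motion of two is traded for vibration in one, and the entropy so lost puts the reaction energy in free energy above the electronic one.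

Taken in electronic energy, the reaction energy is -54.9 kcal/mol in the 4-fluorophenyl member's case and -54.2 kcal/mol in the isopropyl member's, 0.7 kcal/mol from each other: no lower member is named.

The reaction energies in free energy are -37.9 kcal/mol (the 4-fluorophenyl member) and -36.7 kcal/mol (the isopropyl member); the difference comes to 1.2 kcal/mol, and the lower value belongs to the 4-fluorophenyl member.

The difference, the isopropyl member's reaction energy less the 4-fluorophenyl member's, is what a formal exchange would cost or give: the isopropyl member's reaction forwards together with the 4-fluorophenyl member's backwards.

The shifts from electronic energy to free energy are +17.0 kcal/mol (the 4-fluorophenyl member) and +17.5 kcal/mol (the isopropyl member): the difference goes from +0.7 kcal/mol to +1.2 kcal/mol, a change of 0.5 kcal/mol.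

The count for this class covers 329 pairs built from 315 reactions: a pair's difference changes by a median of 0.5 kcal/mol, against 17.5 kcal/mol for a reaction energy alone, both as sizes; in eight pairs out of ten the change is 1.3 kcal/mol or less; a lower member can be named in electronic energy in 261 pairs: in free energy the same member is lower in 231, the other in none, and the call is too close in 30; this pair was itself counted.

Looking ahead to the next pair of this class, carry the difference in electronic energy over unchanged; eight times out of ten the difference in free energy lies within 1.3 kcal/mol of that; in 231 of the 261 ranked pairs the lower member stays the same; for a single reaction energy the median shift is 17.5 kcal/mol, two times the difference's 0.5 kcal/mol or more; the 1.3 kcal/mol reflects how the differences scatter, not how accurate the harmonic treatment is.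

For this pair the rule is off by 0.5 kcal/mol, a miss within the 1.3 kcal/mol that covers eight pairs in ten; no ranking can be given in electronic energy; in free energy the 4-fluorophenyl member is the lower.

How often such an estimate holds was counted on some computed cases of the class; for further cases it may hold less often.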